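`C[N:6]=[N+:7]=[N-:8].CC(=O)O[CH:5]=[C:9](C)C>>CC(=O)O[C@H:5]1[N:8]=[N:7][N:6](C)[C:9]1(C)C`

`C[N:6]=[N+:7]=[N-:8].C[C:9](C)=[CH:5]C=O>>C[N:6]1[N:7]=[N:8][C@H:5](C=O)[C:9]1(C)C`

The two reactions shown share their class: either one, taken from left to right as drawn, is a 1,3-dipolar cycloaddition of an azide to an alkene.

Both the acetoxy member and the formyl member start from the same azide, with the nitrogen chain N6, N7, N8 and a methyl group on N6, and in both the alkene partner has two methyl groups on C9 and one hydrogen on C5, with C9 and C5 joined by a double bond. On the left-hand side of each reaction stand these two separate molecules; on the right-hand side stands one molecule, with a ring of five atoms running C5, N8, N7, N6, C9. Two bonds form in both reactions: N6-C9 and N8-C5. C9-C5 drops to a single bond, and N6-N7 drops to a single bond. The formal charges drawn on N7 and N8 on the left-hand side are gone on the right-hand side. One group differs between the members. The acetoxy member carries an acetoxy group, attached to C5 through its single-bonded oxygen; the formyl member carries a formyl group, attached to C5 through its carbonyl carbon. On both sides of both reactions this group stands directly on C5, an atom whose bonds change: on the left-hand side on an alkene carbon, on the right-hand side on a ring carbon bonded to N8 and C9.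

Which member has the lower, that is the more negative, reaction energy is said only for differences above 1.0 kcal/mol; for both members the reaction energy is taken between the separate, relaxed molecules of the two sides, right-hand side less left-hand side; the four reaction energies are electronic energies, computed for the gas phase; the four numbers rest on the structures optimised at B3LYP-D3(BJ)/def2-SVP.

The reaction energies at M06-2X/def2-TZVP are -28.5 kcal/mol (the acetoxy member) and -25.2 kcal/mol (the formyl member): a difference of 3.3 kcal/mol, and the acetoxy member lies lower.

At ωB97M-V/def2-TZVP the acetoxy member shows a reaction energy of -32.4 kcal/mol, the formyl member one of -28.4 kcal/mol; the acetoxy member's reaction energy is the lower of the two, by 4.0 kcal/mol.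

Subtracting the acetoxy member's reaction energy from the formyl member's gives the energy of a formal exchange: the formyl member's reaction forwards, the acetoxy member's backwards.

Putting ωB97M-V/def2-TZVP in place of M06-2X/def2-TZVP shifts the acetoxy member's reaction energy by -3.9 kcal/mol and the formyl member's by -3.2 kcal/mol; with its sign, the difference is +3.3 kcal/mol before and +4.0 kcal/mol after the change, 0.7 kcal/mol apart.

In this class, where 837 pairs of 758 reactions are counted, this change of level shifts a reaction energy by 3.3 kcal/mol and the difference within a pair by 0.2 kcal/mol, median sizes; in eight pairs out of ten the difference changes by at most 0.4 kcal/mol; for the 538 pairs that can be ranked at M06-2X/def2-TZVP, the ranking at ωB97M-V/def2-TZVP is the same in 514, reversed in none and too close to call in 24; this pair was itself counted for the class.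

If a further pair from the class is to be judged, the difference at ωB97M-V/def2-TZVP can be put equal to the one at M06-2X/def2-TZVP, a rule that is off by 0.4 kcal/mol or less eight times out of ten; of the 538 ranked pairs the ranking survives in 514; single reaction energies are shifted at least twice as much, 3.3 kcal/mol against 0.2 kcal/mol in the median; the accuracy of either level is not what these counts test.

This pair: a change of 0.7 kcal/mol in the difference, outside the 0.4 kcal/mol that covers eight pairs in ten; at M06-2X/def2-TZVP as at ωB97M-V/def2-TZVP, the lower reaction energy belongs to the acetoxy member.

How often such an estimate holds was counted on some computed cases of the class; for further cases it may hold less often.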